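`CCO[C:9]1=[C:1](Cl)[CH2:2][S:8](=O)(=O)[CH2:7]1`

A: Two bonds have to break, C2-S8 and C7-S8, in `CCO[C:9]1=[C:1](Cl)[CH2:2][S:8](=O)(=O)[CH2:7]1>>CCO[C:9]([C:1](Cl)=[CH2:2])=[CH2:7].O=[S:8]=O`.

B: And what has to be made?

A: No pair of atoms that stood apart gets a new bond. C2-C1 rises to a double bond and C9-C7 rises to a double bond, while C1-C9 drops to a single bond.

B: What does the reactant look like around those atoms?

A: `CCO[C:9]1=[C:1](Cl)[CH2:2][S:8](=O)(=O)[CH2:7]1` has a ring of five atoms: S8, C2, C1, C9 and C7. S8 carries two oxygens, C1 carries the chlorine and C9 the ethoxy group.

B: And on the other side of the arrow?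

A: S8 parts from both carbons and goes off with its two oxygens as `O=S=O`. The four ring carbons remain as the chain of `[CH2:2]=[C:1](Cl)[C:9](=[CH2:7])OCC`, with C2 and C7 as its methylene ends, the chlorine still on C1 and the ethoxy group still on C9. As drawn, from left to right, this step is a cheletropic loss of sulfur dioxide from a 3-sulfolene to a diene.

B: Where do the structures come from?

A: The saddle point and the minima on both sides were optimised at B3LYP-D3(BJ)/def2-SVP. Every other level in this discussion is a single point on those geometries.

B: Then the open questions are plain. How high is the barrier to this step at that level? What does going to B3LYP/6-31G(d) do to the number? What does going to PBE0-D3(BJ)/def2-SVP do, and what does M06-2X/6-311+G(d,p) do?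

A: From here on, barriers are counted from the reactant at its lowest located minimum; unless something else is named they are given in electronic energy, in the gas phase, at B3LYP-D3(BJ)/def2-SVP.

B: Shifts before barriers, then. What does the first of the three do?

A: Set against B3LYP-D3(BJ)/def2-SVP, B3LYP/6-31G(d)//B3LYP-D3(BJ)/def2-SVP raises the barrier, counted from the reactant at its lowest located minimum, by 2.0 kcal/mol, both in electronic energy in the gas phase.

B: The second of the three?

A: Set against B3LYP-D3(BJ)/def2-SVP, PBE0-D3(BJ)/def2-SVP//B3LYP-D3(BJ)/def2-SVP raises the barrier, counted from the reactant at its lowest located minimum, by 6.8 kcal/mol, both in electronic energy in the gas phase.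

B: And the third?

A: Set against B3LYP-D3(BJ)/def2-SVP, M06-2X/6-311+G(d,p)//B3LYP-D3(BJ)/def2-SVP raises the barrier, counted from the reactant at its lowest located minimum, by 8.8 kcal/mol, both in electronic energy in the gas phase.

B: Now the barriers themselves, in the same order, beginning where the geometries were found. What does the saddle point cost?

A: The calculation puts it at a 17.9 kcal/mol barrier in electronic energy above the reactant at its lowest located minimum at B3LYP-D3(BJ)/def2-SVP in the gas phase.

B: The next one?

A: Next comes a 20.0 kcal/mol barrier in electronic energy above the reactant at its lowest located minimum at B3LYP/6-31G(d)//B3LYP-D3(BJ)/def2-SVP in the gas phase.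

B: Then the third.

A: Here the same saddle point carries a 24.7 kcal/mol barrier in electronic energy above the reactant at its lowest located minimum at PBE0-D3(BJ)/def2-SVP//B3LYP-D3(BJ)/def2-SVP in the gas phase.

B: And the last of the four?

A: That one is a 26.8 kcal/mol barrier in electronic energy above the reactant at its lowest located minimum at M06-2X/6-311+G(d,p)//B3LYP-D3(BJ)/def2-SVP in the gas phase.

B: One more question, on the two ends of the step. What separates the reactant from the diene and the departed sulfur dioxide, in the same order of levels?

A: The step starts with a reaction energy of 3.4 kcal/mol in electronic energy between the separate, relaxed molecules of the two sides at B3LYP-D3(BJ)/def2-SVP in the gas phase.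

B: Next?

A: Next stands a reaction energy of -0.1 kcal/mol in electronic energy between the separate, relaxed molecules of the two sides at B3LYP/6-31G(d)//B3LYP-D3(BJ)/def2-SVP in the gas phase.

B: And the remaining two?

A: The third entry is a reaction energy of 14.7 kcal/mol in electronic energy between the separate, relaxed molecules of the two sides at PBE0-D3(BJ)/def2-SVP//B3LYP-D3(BJ)/def2-SVP in the gas phase. The fourth is a reaction energy of 8.2 kcal/mol in electronic energy between the separate, relaxed molecules of the two sides at M06-2X/6-311+G(d,p)//B3LYP-D3(BJ)/def2-SVP in the gas phase.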